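Six atoms form the ring in which the bonds change, and the reaction as drawn labels them: `C=C/C=C/[c:2]1o[cH:5][cH:4][cH:3]1.FC[CH:8]=[O:9]>>C=C/C=C/[C@@:2]12O[C@@H:5]([CH:4]=[CH:3]1)[C@@H:8](CF)[O:9]2`. They are C2, C3, C4 and C5 of the five-membered ring, with C8 and O9 of the aldehyde group. C5-C8 forms and C2-O9 forms. C5-C4 drops to a single bond, C3-C2 drops to a single bond, and C8-O9 drops to a single bond, while C4-C3 rises to a double bond. In the product, C2 and C5 are tied together through O9 and C8. The transition state is endo.

As drawn, from left to right, this step is a hetero-Diels-Alder reaction of a diene with a heterodienophile.

A sceptic asks three things of any barrier quoted for this step. Which kind of energy is meant? From which zero is it counted? What stands beside it? The convention has to be fixed at the outset: unless the sentence names something else, read every energy as electronic energy at ωB97M-V/def2-TZVP on geometries from B3LYP-D3(BJ)/def2-SVP in the gas phase and every barrier as measured from the separated molecules. On that footing, the saddle point lies behind a 20.5 kcal/mol barrier in electronic energy above the separated molecules at ωB97M-V/def2-TZVP//B3LYP-D3(BJ)/def2-SVP in the gas phase.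

Is the bare electronic energy enough to go on? Zero-point energy is the vibrational energy that a molecule keeps even in its lowest vibrational state. Including it, the calculation arrives at a 22.7 kcal/mol barrier in electronic energy with zero-point energy above the separated molecules at ωB97M-V/def2-TZVP//B3LYP-D3(BJ)/def2-SVP in the gas phase. The next question concerns enthalpy, and here the step has a 21.7 kcal/mol barrier in enthalpy above the separated molecules at ωB97M-V/def2-TZVP//B3LYP-D3(BJ)/def2-SVP in the gas phase. What does free energy say? The computed answer is a 36.2 kcal/mol barrier in free energy (harmonic, 1 atm) above the separated molecules at ωB97M-V/def2-TZVP//B3LYP-D3(BJ)/def2-SVP in the gas phase. Does the treatment of the low modes matter? The second treatment brings a 36.6 kcal/mol barrier in free energy (low modes after Grimme, 1 atm) above the separated molecules at ωB97M-V/def2-TZVP//B3LYP-D3(BJ)/def2-SVP in the gas phase. The standard state remains to be checked. Changing it yields a 34.3 kcal/mol barrier in free energy (harmonic, 1 M) above the separated molecules at ωB97M-V/def2-TZVP//B3LYP-D3(BJ)/def2-SVP in the gas phase, and with the second treatment of the low modes, a 34.7 kcal/mol barrier in free energy (low modes after Grimme, 1 M) above the separated molecules at ωB97M-V/def2-TZVP//B3LYP-D3(BJ)/def2-SVP in the gas phase.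

All of these count from the separated molecules. What happens when the count starts from the complex that the two partners form? From there the saddle point has a 25.4 kcal/mol barrier in electronic energy above the complex of the two partners at ωB97M-V/def2-TZVP//B3LYP-D3(BJ)/def2-SVP in the gas phase. In free energy, the same start brings a 30.6 kcal/mol barrier in free energy (harmonic, 1 atm) above the complex of the two partners at ωB97M-V/def2-TZVP//B3LYP-D3(BJ)/def2-SVP in the gas phase.

How far apart do the two zeros lie? Counted from the complex of the two partners the barrier in electronic energy at B3LYP-D3(BJ)/def2-SVP in the gas phase is 6.7 kcal/mol higher than counted from the separated molecules. One caution: in a basis of this size each partner borrows the other's basis functions once the two are close, which lowers the complex and the transition state by a few kcal/mol against the separated molecules (basis-set superposition).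

Where does the step lead? The step carries a 16.4 kcal/mol reaction energy in electronic energy between the minima at the two ends of the path at B3LYP-D3(BJ)/def2-SVP in the gas phase. It also carries a 7.9 kcal/mol reaction energy in electronic energy between the minima at the two ends of the path at ωB97M-V/def2-TZVP//B3LYP-D3(BJ)/def2-SVP in the gas phase.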